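`C[C@:8]1([CH:6]=O)[CH:3]=[CH:5][CH:2]=[C:9]1c1ccc(C(F)(F)F)cc1`

The two reactions differ in one group, the substituent on C9: `C[C@:8]1([CH:6]=O)[CH:3]=[CH:5][CH:2]=[C:9]1c1ccc(C(F)(F)F)cc1` carries a 4-(trifluoromethyl)phenyl group there, and `C[C@@:8]1([CH:6]=O)[CH:3]=[CH:5][CH:2]=[C:9]1Cl`, the chloro member, carries a chlorine atom. The rest of the connectivity is shared: C8 bears a methyl group and a formyl group with its carbon C6, and C3 bears a hydrogen. With labels, the 4-(trifluoromethyl)phenyl member is `C[C@:8]1([CH:6]=O)[CH:3]=[CH:5][CH:2]=[C:9]1c1ccc(C(F)(F)F)cc1>>C[C:8]1=[C:9](c2ccc(C(F)(F)F)cc2)[CH:2]=[CH:5][C@@H:3]1[CH:6]=O`, and the chloro member is `C[C@@:8]1([CH:6]=O)[CH:3]=[CH:5][CH:2]=[C:9]1Cl>>C[C:8]1=[C:9](Cl)[CH:2]=[CH:5][C@H:3]1[CH:6]=O`. Read from left to right, the formyl carbon C6 moves around the ring from C8 to C3: C6-C8 breaks and C6-C3 forms in the same step. The ring bonds shift as well: C8-C9 rises to a double bond, C5-C2 rises to a double bond, C3-C5 drops to a single bond and C2-C9 drops to a single bond. C8 keeps its methyl group and C3 keeps its hydrogen.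

The varied group stands on C9, which holds neither the bond that forms nor the bond that breaks. C9 is the ring neighbour of C8, the atom that C6 leaves, and two of the shifting ring bonds, C8-C9 and C2-C9, meet at C9. C3, where C6 arrives, stands two bonds away from C9. The trifluoromethyl group itself sits at the para position of the phenyl ring, further off still.

What does swapping the chlorine atom for this phenyl group do to the barrier of the shift? How long are C6-C8 and C6-C3 at the transition state of each member? What charges sit on C6, C8 and C3 there? Where does each reaction end relative to its reactant?

Energies are given in electronic energy at ωB97M-V/def2-TZVP//B3LYP-D3(BJ)/def2-SVP in the gas phase, unless something else is named, and a barrier is counted from the reactant at its lowest located minimum. With these conventions, going from the chloro member to the 4-(trifluoromethyl)phenyl member raises the barrier in electronic energy above the reactant at its lowest located minimum at ωB97M-V/def2-TZVP//B3LYP-D3(BJ)/def2-SVP in the gas phase by 1.1 kcal/mol, from 14.9 kcal/mol to 16.0 kcal/mol.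

Attention now turns to the transition states. C6-C8 ends at C8, the neighbour of C9, and is the bond to ask about, then C6-C3. In the optimised structures, C6-C3 at the transition state of the chloro member, 1.86 Å, and C6-C8, 1.85 Å, are about the same. C6-C3 at the transition state of the 4-(trifluoromethyl)phenyl member, 1.87 Å, and C6-C8, 1.87 Å, are about the same. For the progress of each bond and for the charges, the bond orders are of Wiberg's kind, in the IAO basis and the charges are IAO charges, at B3LYP-D3(BJ)/def2-SVP. At the transition state of the chloro member, C6-C8 and C6-C3 are about equally far along. Across the pair, the transition state is central in both members. Set side by side, the two members are about the same in the C6-C3 distance, the C6-C8 distance, the charge on C6, the charge on C8 and the charge on C3, all at the transition state.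

The remaining question is where each reaction ends, with the formyl group on C3. The reaction energy in electronic energy between the separate, relaxed molecules of the two sides at ωB97M-V/def2-TZVP//B3LYP-D3(BJ)/def2-SVP in the gas phase for the 4-(trifluoromethyl)phenyl member, 0.3 kcal/mol, is higher than that for the chloro member, -1.6 kcal/mol. The geometry optimisations carry barriers of their own: the barrier in electronic energy above the reactant at its lowest located minimum at B3LYP-D3(BJ)/def2-SVP in the gas phase for the chloro member, 14.0 kcal/mol, is lower than that for the 4-(trifluoromethyl)phenyl member, 16.1 kcal/mol.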